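Two bonds have to be made in `Fc1c(F)c(F)c([N:9]=[N+:3]=[N-:2])c(F)c1F.FC(F)C[C:8]#[CH:1]>>Fc1c(F)c(F)c(-[n:9]2[n:3][n:2][cH:1][c:8]2CC(F)F)c(F)c1F`: N9-C8 and N2-C1, and as drawn none breaks. N9 is the azide nitrogen that carries the pentafluorophenyl ring, and N2 is the terminal azide nitrogen. C8 is the inner alkyne carbon that carries the difluoroethyl chain, and C1 is the terminal alkyne carbon that carries hydrogen. N3-N2 and C8-C1 remain as bonds of the new ring. The product holds a five-membered ring with three nitrogen atoms in a row.

As drawn, from left to right, this step is a 1,3-dipolar cycloaddition of an azide to an alkyne.

The step has a saddle point, and its height can be quoted in several ways. What is that height? How does the number move from one kind of energy to another, from one level to another, and from one medium to another? And where does the step end?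

Energies are given in electronic energy at ωB97M-V/def2-TZVP//B3LYP-D3(BJ)/def2-SVP in the gas phase and a barrier is counted from the separated molecules, unless something else is named. On that footing the step faces a 16.9 kcal/mol barrier at ωB97M-V/def2-TZVP//B3LYP-D3(BJ)/def2-SVP in the gas phase, in electronic energy, above the separated molecules.

The bare electronic energy is the start of a series. Zero-point energy is the vibrational energy that a molecule keeps even in its lowest quantum state. With that term the step faces a 17.8 kcal/mol barrier at ωB97M-V/def2-TZVP//B3LYP-D3(BJ)/def2-SVP in the gas phase, in electronic energy with zero-point energy, above the separated molecules. Enthalpy comes next, and the calculation finds a 17.4 kcal/mol barrier at ωB97M-V/def2-TZVP//B3LYP-D3(BJ)/def2-SVP in the gas phase, in enthalpy, above the separated molecules.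

Free energy brings two choices of its own, the treatment of the low modes and the standard state. With harmonic modes the calculation yields a 30.7 kcal/mol barrier at ωB97M-V/def2-TZVP//B3LYP-D3(BJ)/def2-SVP in the gas phase, in free energy (harmonic, 1 atm), above the separated molecules. A new treatment of the low modes leads to a 32.1 kcal/mol barrier at ωB97M-V/def2-TZVP//B3LYP-D3(BJ)/def2-SVP in the gas phase, in free energy (low modes after Grimme, 1 atm), above the separated molecules. A change of standard state gives a 28.8 kcal/mol barrier at ωB97M-V/def2-TZVP//B3LYP-D3(BJ)/def2-SVP in the gas phase, in free energy (harmonic, 1 M), above the separated molecules and a 30.2 kcal/mol barrier at ωB97M-V/def2-TZVP//B3LYP-D3(BJ)/def2-SVP in the gas phase, in free energy (low modes after Grimme, 1 M), above the separated molecules.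

The geometries can stay fixed while the level of theory changes. The barrier in electronic energy above the separated molecules in the gas phase, always with the saddle point and the minima on both sides as optimised at B3LYP-D3(BJ)/def2-SVP, comes to 10.0 kcal/mol at B3LYP-D3(BJ)/def2-SVP, 15.5 kcal/mol at B3LYP/6-31G(d), 14.8 kcal/mol at PBE0-D3(BJ)/def2-TZVP, 19.6 kcal/mol at ωB97X-D/def2-TZVP and 16.9 kcal/mol at ωB97M-V/def2-TZVP.

Continuum media come last. The barrier, counted from the separated molecules, rises by 1.5 kcal/mol on the way from the gas phase into a conductor-like polarizable continuum model of toluene, at B3LYP-D3(BJ)/def2-SVP, in electronic energy, and the barrier, counted from the separated molecules, rises by 2.5 kcal/mol on the way from the gas phase into a conductor-like polarizable continuum model of acetonitrile, at B3LYP-D3(BJ)/def2-SVP, in electronic energy.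

The step has a -62.0 kcal/mol reaction energy at B3LYP-D3(BJ)/def2-SVP in the gas phase, in electronic energy, between the minima at the two ends of the path. The same step shows a -65.8 kcal/mol reaction energy at ωB97M-V/def2-TZVP//B3LYP-D3(BJ)/def2-SVP in the gas phase, in electronic energy, between the minima at the two ends of the path.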